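Start at the far end of `Cc1cc[cH:1][c:5]([NH:4][C:2](c2c3c(nn2C)CCCC3)=[O:6])n1`, with the methyl group on the pyridine ring. Walk round that ring: the ring nitrogen sits between the methyl-bearing carbon and C5, and C1, which carries a hydrogen, lies on the other side of C5. C5 holds the amide nitrogen N4, which keeps H4 and bonds to the carbonyl carbon C2. C2 carries O6 and a pyrazole ring, and that pyrazole is fused to a saturated carbon ring. The pyrazole nitrogen beside the carbon attached to C2 bears a second methyl group.

Behind the coordinates and energies stands a neural network potential, OrbMol v2. In my notes the moving part is C2-N4, with O6 and the pyrazole on the carbon end, H4 and the pyridine on the nitrogen end. The step is a turn around the bond from carbon to nitrogen in an N-aryl amide. The drawing leaves plenty open. Which atom faces O6 at each end of the turn? Where do C5 and H4 go at the crest? Does the turning bond stretch, and does the carbonyl respond? Does N4 stay flat? Does the pyridine ring sit still or join in? What does the whole trip cost? The potential approximates ωB97M-V with def2-TZVPD.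

Geometry first. The side of O6 is held by C5 in the starting form and by H4 in the final form. The dihedral angle O6-C2-N4-H4 is about -175° in the starting form, 81° at the top of the barrier and about 10° in the final form. At the top of the barrier C5 and H4 straddle the carbonyl plane and lean toward O6. At the top of the barrier the torsion O6-C2-N4-C5 comes to -57°; it is about 5° in the starting form and about -150° in the final form. Now the bonds. C2-N4 passes from 1.37 Å through 1.45 Å at the top of the barrier to 1.38 Å. C2-O6 passes from 1.22 Å in the starting form to 1.20 Å at the top of the barrier and to 1.22 Å in the final form. Then the nitrogen. In the starting form the total of the bond angles around N4 is 360°, at the top of the barrier about 345°, in the final form 357°. Last, the pyridine ring. A turn about C5-N4 comes with the motion. The tilt about C5-N4, counted from flat, goes from about 0° in the starting form to about 30° at the top of the barrier and to about 20° in the final form.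

On to the energies. Gas-phase electronic energy is meant, measured from the starting minimum, except where stated. The turn costs a barrier of 15.4 kcal/mol in electronic energy. The path was followed from a single initial conformer. The same step carries a barrier of 14.6 kcal/mol in free energy at 298 K, low modes after Grimme. The second minimum sits 5.2 kcal/mol above the first in electronic energy. The profile also holds a barrier of 10.2 kcal/mol in electronic energy for the way back. In free energy at 298 K the end lies at 4.8 kcal/mol against the start. One last note on the pathway. Just one of the two ways over the top was followed.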